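`[Pd:3]([Br:5])([C@H:4]([CH2:1]c1c(cc2n3c(c(c(=O)c2c1)C(O)=O)SC3)N1CCNCC1)C(OC)=O)<-[P:6](C)(C(C)(C)C)C(C)(C)C`

Both sides of the step keep the fused ring core, its acid group, the piperazine ring and the ester on C4. We write the step out on the board: `[Pd:3]([Br:5])([C@H:4]([CH2:1]c1c(cc2n3c(c(c(=O)c2c1)C(O)=O)SC3)N1CCNCC1)C(OC)=O)<-[P:6](C)(C(C)(C)C)C(C)(C)C>>[PdH:3]<-1(<-[P:6](C)(C(C)(C)C)C(C)(C)C)([Br:5])<-[CH:4](C(=O)OC)=[CH:1]1c1cc2c(=O)c(C(O)=O)c3SCn3c2cc1N1CCNCC1`. What happens here is the loss of a beta hydrogen from a palladium alkyl to the metal. At the start Pd3 carries di-tert-butylmethylphosphine and bromide. Behind both geometries and energies stands OrbMol v2, which is a neural network potential. It is not drawn, but at the start H1 and C1 are already held by Pd3, an agostic contact. By the drawing, Pd3-H1 forms, and C1-H1 breaks; C1 joins Pd3 as part of the bound alkene. On Pd3, C4 lies opposite P6 at the start and the former H1 opposite Br5 at the end, and no rearranged form was calculated. The bound alkene ends with its two groups on opposite sides of the double bond.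

The forecaster, who saw the drawing, the type of step and a note on the start, and no number, reasoned that the agostic start had already paid most of the cost of reaching the metal, leaving a short slide of H1 from C1 onto Pd3 and a small barrier. It judged that Br5, a modest donor, left Pd3 electrophilic and ready to take the hydride opposite itself, where the strongly held hydride avoided facing the phosphine. The tertiary butyl groups on P6 kept coordination low and pushed the groups together, which it counted as a slight help. It took the aryl group on C1 and the ester on C4 as support for the side-on alkene, then held back, since the ortho piperazine ring crowded C1, twisted the aryl group and limited conjugation. Trading a carbon-hydrogen bond and a metal-carbon bond for a metal-hydride bond and a pi bond looked to it near thermoneutral and slightly uphill. From that it placed the saddle point fairly late, with Pd3-H1 almost fully formed and C1-H1 well stretched.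

Now we turn to the calculation and follow the hydrogen along the path. In the reactant form C1-H1 is 1.21 Å, at the saddle point 1.68 Å. The guess of 1.50 Å for C1-H1 at the saddle was 0.18 Å too short. Pd3-H1 moves from 1.55 Å at the saddle point to 1.52 Å in the product form. On Pd3-H1 at the transition state the forecaster said 1.60 Å, which is 0.05 Å too long. Then we read the frame around it. Pd3-C1 is 2.28 Å in the reactant form and 2.25 Å in the transition state. Pd3-C4 is 2.04 Å in the reactant form, 2.14 Å at the saddle and 2.31 Å in the product form. At the transition state C4-C1 stands at 1.41 Å; it is 1.48 Å in the reactant form and 1.36 Å in the product form. Pd3-Br5 reads 2.49 Å in the transition state, against 2.44 Å in the reactant form and 2.56 Å in the product form. Pd3-P6 is 2.32 Å at the saddle point, against 2.37 Å in the reactant form and 2.27 Å in the product form.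

OrbMol v2 was fitted to ωB97M-V/def2-TZVPD, and a small network trained at this level on similar steps corrected its electronic energies. Now we fill in the energy column of the board. The scale is gas-phase electronic energy, from the starting minimum, if nothing else is said. The path climbs to a saddle point 3.3 kcal/mol above the start in electronic energy. One starting conformer lies behind the barrier. The guess of 6.0 kcal/mol for the barrier in electronic energy lay 2.7 kcal/mol too high. On the thermal side we write down 2.4 kcal/mol as the free energy of activation at 298 K and one atmosphere (low modes after Grimme). Thermal terms were taken from the uncorrected potential. The second minimum sits 5.6 kcal/mol below the first in electronic energy. In free energy at 298 K, end minus start is -6.4 kcal/mol. For the end minus the start in electronic energy the guess was 3.0 kcal/mol, 8.6 kcal/mol too high. Electronic energies include no zero-point energy, while a hydrogen moves in this step.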